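A: Every bond and every ring stays in place on both sides of this step, and the start and the end are drawn alike: `c1c(ccc(c1F)NS(c1cc2CCN(c2[c:5]([NH:7][C:2]([CH3:1])=[O:6])[cH:4]1)CCCc1ccccc1)(=O)=O)F`

B: Which part moves?

A: C2-N7 is the axis, with the methyl C1 and O6 on its carbon, and H7 and the ring carbon C5 on its nitrogen. That benzene ring also carries a sulfonamide with a difluorophenyl group, and it is fused to a ring whose nitrogen bears a phenylpropyl chain. What happens here is a rotation around the carbon-nitrogen bond in an N-aryl amide. At the outset C5 stands on the side of O6, and at the finish H7 does.

B: Where do the numbers come from?

A: Behind energies and geometries stands OrbMol v2, which is a neural network potential.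

B: A forecaster went first, with a note on the starting form, the drawing and the kind of step, and no number. It took the start for the usual extended secondary anilide, with the ring able to lie almost in the amide plane, a weak contact from the hydrogen on C4 to O6, and H7 pointing toward the neighbouring ring nitrogen in a weak internal hydrogen bond. At the end the aryl group sat beside the methyl C1, the forecaster reasoned, and the ring had to twist out of the amide plane, giving up conjugation and the contact with O6. With nothing around the molecule to favour the more polar form, it judged that the end had to lie clearly above the start. The barrier, in its view, came from breaking the resonance between N7 and the carbonyl, and the aryl group already drew on that lone pair, which placed the barrier below that of simple amides. The ortho amino donor made the ring a weaker competitor, the sulfonyl group meta to C5 counted for little, and the lost hydrogen bond at the saddle added a little. At the saddle, it concluded, N7 had to pyramidalize while C2-N7 gave up its partial double bond character and stretched.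

A: Numbers mean gas-phase electronic energy, counted from the starting minimum, if nothing else is said. The end lies 2.2 kcal/mol above the start in electronic energy. For end minus start in electronic energy the forecast stood at 3.5 kcal/mol, 1.3 kcal/mol too high.

B: And the barrier?

A: The path passes through a saddle point 17.9 kcal/mol above the start in electronic energy. The barrier belongs to one starting conformer. The guess for the barrier in electronic energy, 16.0 kcal/mol, was 1.9 kcal/mol too low. The step carries 17.9 kcal/mol as the free energy of activation at 298 K and one atmosphere (low modes treated after Grimme). The path also counts 15.7 kcal/mol in electronic energy for the reverse step. The free energy of the step at 298 K comes to 1.5 kcal/mol.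

B: What happens at the axis?

A: C2-N7 is 1.45 Å at the top, against 1.37 Å at the outset and 1.37 Å at the finish. The guess for the axis at the saddle point, 1.44 Å, proved 0.01 Å too short. At the top the sum of the three bond angles at N7 comes to about 335°; it is 357° at the outset and 359° at the finish.

B: How do the groups on N7 sit?

A: At the top both groups on N7 lean toward O6, one on each face of the carbonyl plane. The torsion angle O6-C2-N7-H7 runs from about -175° at the outset to 58° at the top and to about 0° at the finish. The dihedral angle O6-C2-N7-C5 moves from about -15° at the outset to -66° at the top and to about -170° at the finish. The tilt about N7-C5, counted from flat, stays at about 85° throughout. The guess that the ring lies almost in the amide plane at the start did not hold for this conformer.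

B: And the bonds at C2?

A: At the outset C2-O6 is 1.22 Å, at the top 1.20 Å, at the finish 1.22 Å. C2-C1 is 1.51 Å at the outset, 1.50 Å at the top and 1.51 Å at the finish.

B: What stands behind the method?

A: OrbMol v2 was trained to match ωB97M-V/def2-TZVPD.

B: What did the search leave aside?

A: Just one of the two paths over the top was calculated.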